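Notes to self on the cycloaddition `Cl[c:5]1o[cH:7][cH:8][cH:9]1.COC(=O)[C:3](Cl)=[CH2:6]>>COC(=O)[C@:3]1(Cl)[C@H:7]2O[C@:5](Cl)([CH:9]=[CH:8]2)[CH2:6]1`.

Start with what sits where. In the furan `Cl[c:5]1o[cH:7][cH:8][cH:9]1` the ring oxygen is bonded to both C5 and C7. C5 carries a chlorine, C7 a hydrogen, and C8 and C9 make up the rest of the carbon chain from C7 to C5. In the alkene `COC(=O)[C:3](Cl)=[CH2:6]` C3 carries a chlorine and the methyl ester group, while C6 is a plain methylene end. Each partner has one substituted reacting carbon and one carrying hydrogen only.

The product `COC(=O)[C@:3]1(Cl)[C@H:7]2O[C@:5](Cl)([CH:9]=[CH:8]2)[CH2:6]1` shows how the ends pair up. C5-C6 forms, and C7-C3 forms. The chlorinated furan carbon is joined to the methylene end, and C7 is joined to the carbon with chlorine and ester. C9-C8 rises to a double bond. C5-C9 drops to a single bond, C8-C7 drops to a single bond, and C6-C3 drops to a single bond. The oxygen ends up as a bridge between C5 and C7.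

At the saddle point the reacting atoms form a ring of six atoms; the arrangement is endo, with the ester alkene s-cis. The saddle point and the minima on both sides were optimised at B3LYP-D3(BJ)/def2-SVP in the gas phase; the other levels are single points on those structures.

Open questions for later use. How high is the barrier at the geometry's own level? What do the other levels give for the same saddle point? How many kcal/mol lie between them, and what is the part of the dispersion term?

Convention for the energies: unless something else is named, an energy here is an electronic energy at B3LYP-D3(BJ)/def2-SVP in the gas phase, and a barrier is counted from the separated molecules.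

For the climb to the saddle point, keeping the structures of the saddle point and of the minima on both sides as B3LYP-D3(BJ)/def2-SVP gave them, the barrier in electronic energy above the separated molecules in the gas phase is 13.9 kcal/mol at B3LYP-D3(BJ)/def2-SVP, 23.2 kcal/mol at B3LYP/6-31G(d) and 23.9 kcal/mol at B3LYP/def2-SVP.

On the reaction energy side, the geometry's own level has a reaction energy in electronic energy between the separate, relaxed molecules of the two sides at B3LYP-D3(BJ)/def2-SVP in the gas phase that comes to -12.7 kcal/mol.

Same basis set next, with the dispersion term left off: the calculation gives a reaction energy in electronic energy between the separate, relaxed molecules of the two sides at B3LYP/def2-SVP//B3LYP-D3(BJ)/def2-SVP in the gas phase that comes to -2.8 kcal/mol.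

For the barrier, at B3LYP-D3(BJ)/def2-SVP, in electronic energy, the D3(BJ) dispersion term lowers the barrier, counted from the separated molecules, by 10.0 kcal/mol.

Then the other basis set, where the products come out with a reaction energy in electronic energy between the separate, relaxed molecules of the two sides at B3LYP/6-31G(d)//B3LYP-D3(BJ)/def2-SVP in the gas phase that comes to -5.2 kcal/mol.

As for the shift, going from B3LYP-D3(BJ)/def2-SVP to B3LYP/6-31G(d)//B3LYP-D3(BJ)/def2-SVP, in electronic energy in the gas phase, raises the barrier, counted from the separated molecules, by 9.3 kcal/mol.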